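Here is what the forecaster had in front of it, and what we have on the board now: the structures and the bonds that change, with no number from any calculation. `[O:7]=[CH:3]c1c2ccccc2[nH]c1Cc1c2c([nH]c1)cccc2.C1[N:9]([C:2]2=[CH:4]COCC2)[C@H]([C:5]([OH:8])=O)CC1>>[nH]1c2c(c(Cc3c([C@@H:3]([OH:7])[C@@H:4]4/[C:2](CCOC4)=[N+:9]4\[C@@H](CCC4)[C:5](=O)[O-:8])c4ccccc4[nH]3)c1)cccc2`

The change drawn is an addition of a proline enamine to an aldehyde.

Let us read the drawing together. In the substrate, C3 is a formyl carbon on an indole ring, double-bonded to O7, and a methylene group links that indole to a second one. In the pyranone proline enamine, N9 carries C2, C2 is double-bonded to C4 inside the ring with the ether oxygen, and the carboxylic acid of the proline carries H8 on O8. In the product, C3-C4 is a new bond, O7-H8 is a new bond, and H8-O8 is lost. The product also shows C2-C4 and C3-O7 dropped to single bonds, N9 with a positive charge and a double bond to C2, and a carboxylate with a negative charge. What the forecaster could not see is how high the barrier is, or how long any of these bonds is at the transition state.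

The forecaster thought the aldehyde a poor electrophile. It reasoned that the indole nitrogen would donate electron density through the ring into C3. Attack should break that conjugation, so the barrier should exceed that of a simple aromatic aldehyde. The forecaster reasoned that acid assistance would ease the barrier. It also argued that the two partners would be bound to each other before reaction, and that part of this binding should be lost at the saddle point. The forecaster expected a late transition state with C3-C4 fairly advanced. It reasoned that the proton transfer should keep pace with the carbon-carbon bond formation, since charge separation would otherwise be too costly. The forecaster pictured H8 roughly shared between O7 and O8 and leaning toward O7 because charge would build there.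

Behind both geometries and energies stands a neural network potential, OrbMol v2.

The measure is gas-phase electronic energy, from the complex of the two partners.

How high is the climb? For this step we write down a 24.3 kcal/mol barrier. The blind forecast of 15.0 kcal/mol for the barrier lies 9.3 kcal/mol under the calculated value. Next on the board goes a 4.0 kcal/mol reaction energy, from start to end of the path. One conformer and arrangement of the partners was followed, and a lower one may exist.

Now the bonds. The Wiberg bond orders come from GFN2-xTB.

Around the enamine nitrogen, the saddle point has a bond order of 1.38 for C2-C4 at the transition state and a bond order of 1.36 for N9-C2. On the oxygen side we write a bond order of 1.26 for O7-C3 and a bond order of 1.38 for O8-C5.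

What about the new carbon-carbon bond? The saddle point has a bond order of 0.34 for C3-C4 and shows C3-C4 of length 2.18 Å at the saddle. The forecast of 2.00 Å for C3-C4 is 0.18 Å shorter than the calculated value. In the product we find C3-C4 at 1.56 Å at the product end.

That leaves the proton. The reactant has H8-O8 at 0.98 Å at the start of the path. At the transition state we read a bond order of 0.19 for H8-O8 in the transition state and H8-O8 at 1.41 Å at the saddle point. The product has an O7-H8 distance of 0.98 Å at the path's product end. For the bond from H8 to O7, the saddle point carries a bond order of 0.63 for O7-H8 in the transition state and shows an O7-H8 length of 1.06 Å at the transition state. The forecast of 1.30 Å for O7-H8 is 0.24 Å longer than the calculated value. The potential imitates ωB97M-V with def2-TZVPD. The energy of the saddle point was lowered by three tenths of a kcal/mol, to agree with DFT on steps of this kind. Zero-point energy is missing from the electronic energies, and a hydrogen moves in this step.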